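The first thought on seeing these structures goes to the atoms that trade partners: `C[N+:7](C)([C@@H:2](C1CC1)[CH:3]=[CH2:5])[O-:9]>>C[N:7](C)[O:9][CH2:5]/[CH:3]=[CH:2]\C1CC1`. As drawn, from left to right, this step is a [2,3]-Meisenheimer rearrangement of an allylic amine oxide. In the reactant, N7 bears two methyl groups, O9 and C2, with a formal positive charge on N7 and a formal negative charge on O9. C2 carries the cyclopropyl ring and joins C3, and C3 is double-bonded to the terminal methylene carbon C5. In the product, O9 links N7 to C5. Read across the drawing, C5-O9 forms and C2-N7 breaks, while C3-C2 rises to a double bond and C5-C3 drops to a single bond.

The forecaster reasoned that the step should be facile. It reasoned that the cyclopropyl group on C2 would stabilize positive character developing at C2 during the stretching of C2-N7. The dimethyl-substituted nitrogen was thought to be eager to release a bond, and both effects should lower the barrier slightly. The forecaster judged the step strongly exergonic because the product would be neutral and its alkene would gain conjugation with the cyclopropyl ring. That drive should push the transition state toward the reactant side, so the forecaster expected an early transition state. The forecaster pictured C2-N7 stretched but unbroken at that point, and it pictured C5-O9 as a long contact.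

The calculation now takes over from the structures. What follows is free energy (low modes after Grimme, 1 M) at PBE0-D3(BJ)/def2-TZVP on geometries from B3LYP-D3(BJ)/def2-SVP in the gas phase, with each barrier counted from the reactant at its lowest located minimum, wherever nothing else is named. For the climb to the saddle point, the calculation gives a 17.8 kcal/mol barrier at PBE0-D3(BJ)/def2-TZVP//B3LYP-D3(BJ)/def2-SVP in the gas phase, in free energy (low modes after Grimme, 1 M), above the reactant at its lowest located minimum. The blind forecast of 22.0 kcal/mol for the barrier in free energy (low modes after Grimme, 1 M) above the reactant at its lowest located minimum at PBE0-D3(BJ)/def2-TZVP//B3LYP-D3(BJ)/def2-SVP in the gas phase lies 4.2 kcal/mol over the calculated value. The path ends at `CN(C)OC/C=C\C1CC1`, with a reaction energy of -13.4 kcal/mol at PBE0-D3(BJ)/def2-TZVP//B3LYP-D3(BJ)/def2-SVP in the gas phase, in free energy (low modes after Grimme, 1 M), between the reactant and the product, each at its lowest located minimum.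

Now the geometry, beginning with the bond to nitrogen. The optimised reactant has C2-N7 measuring 1.55 Å at the reactant end of the path. The saddle point has C2-N7 measuring 2.20 Å at the transition state. The forecast of 2.05 Å for C2-N7 is 0.15 Å shorter than the calculated value and counts as a hit. The contact to oxygen comes next, with C5-O9 measuring 2.30 Å. The forecast of 2.20 Å for C5-O9 is 0.10 Å shorter than the calculated value and counts as a hit. The finished product has C5-O9 measuring 1.43 Å at the product end of the path.

Lengths alone leave open how far each bond has come, and electron counts can speak to that. Bond orders are Wiberg bond orders in the IAO basis and charges are IAO charges, at B3LYP-D3(BJ)/def2-SVP. The oxygen starts with a charge of -0.71 e on O9 at the reactant end of the path and reaches a charge of -0.48 e on O9 at the transition state. The nitrogen starts with a charge of 0.28 e on N7 at the reactant end of the path and reaches a charge of 0.17 e on N7 at the transition state. The saddle point carries a bond order of 0.25 for C5-O9 and a bond order of 0.34 for C2-N7. Within the carbon chain it carries a bond order of 1.33 for C3-C2 and a bond order of 1.62 for C5-C3. C5-O9 has covered 25% of the way to its product bond order, and C2-N7 has covered 61% of the way to its product bond order. At the transition state, C5-O9 is less advanced than C2-N7, with a synchronicity of 0.58 at the transition state. On average the two forming and breaking bonds stand at 43% of their change in bond order at the transition state. The blind forecast that the transition state would be early does not hold: this is a central transition state.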